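`COC(=O)C[C:8](=[CH2:6])[CH2:3][S:9][C:1]#[N:7]>>COC(=O)C[C:8]([CH2:6][N:7]=[C:1]=[S:9])=[CH2:3]`

`C[Si](C)(C)C[C:8](=[CH2:6])[CH2:3][S:9][C:1]#[N:7]>>C[Si](C)(C)C[C:8]([CH2:6][N:7]=[C:1]=[S:9])=[CH2:3]`

One class holds both reactions shown: taken from left to right as drawn, either one is a [3,3]-sigmatropic rearrangement of an allylic cyanate or thiocyanate to an isocyanate or isothiocyanate.

The single change between the two structures is the group on C8: a (methoxycarbonyl)methyl group in the (methoxycarbonyl)methyl member, a (trimethylsilyl)methyl group in the (trimethylsilyl)methyl member. On the left-hand side of each reaction stands an allylic thiocyanate: sulfur S9 sits on the methylene carbon C3, the cyano carbon C1 sits on S9, and C8 carries the terminal methylene carbon C6 by a double bond. On the right-hand side stands an allylic isothiocyanate, with its nitrogen N7 on C6 and the atoms N7, C1 and S9 in a row. In both reactions the right-hand side has the new bond N7-C6, and S9-C3 is lost. C3-C8 rises to a double bond and C8-C6 drops to a single bond, which leaves C3 as the terminal methylene carbon. C1-S9 rises to a double bond, and N7-C1 drops to a double bond. On each side the changed group is attached directly to C8, an atom whose bonds change. The methylene carbon of that group is next to C8, and the ester function or the silicon lies further off.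

What is compared throughout is the electronic reaction energy at B3LYP-D3(BJ)/def2-SVP; either member's reaction energy is a difference between the reactant and the product, each at its lowest located minimum: right-hand side less left-hand side; two reaction energies within 1.0 kcal/mol of each other are too close to call; otherwise the more negative one is named as the lower; in the solvent model no structure is relaxed again: reactants and products stand as optimised in the gas phase.

The (methoxycarbonyl)methyl member has a reaction energy of -11.7 kcal/mol in the gas phase, the (trimethylsilyl)methyl member one of -12.3 kcal/mol; with a difference of 0.6 kcal/mol no lower member is named.

In a conductor-like polarizable continuum model of toluene the (methoxycarbonyl)methyl member shows a reaction energy of -10.2 kcal/mol, the (trimethylsilyl)methyl member one of -11.3 kcal/mol; the (trimethylsilyl)methyl member's reaction energy is the lower of the two, by 1.1 kcal/mol.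

Subtracting the (methoxycarbonyl)methyl member's reaction energy from the (trimethylsilyl)methyl member's gives the energy of a formal exchange: the (trimethylsilyl)methyl member's reaction forwards, the (methoxycarbonyl)methyl member's backwards.

The shifts from the gas phase to the conductor-like model of toluene are +1.5 kcal/mol (the (methoxycarbonyl)methyl member) and +1.0 kcal/mol (the (trimethylsilyl)methyl member); the difference was -0.6 kcal/mol and becomes -1.1 kcal/mol: a change of 0.5 kcal/mol.

Within the class (205 counted pairs from 147 reactions), this change of medium shifts a reaction energy by 1.5 kcal/mol and the difference within a pair by 0.2 kcal/mol, median sizes; in eight pairs out of ten the difference changes by at most 0.5 kcal/mol; for the 151 pairs that can be ranked in the gas phase, the ranking in the conductor-like model of toluene is the same in 143, reversed in none and too close to call in 8; this pair was itself counted.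

In the case of one more pair from this class, the difference in the conductor-like model of toluene can be put equal to the one in the gas phase, a rule that is off by 0.5 kcal/mol or less eight times out of ten; the ranking is kept in 143 of 151 ranked pairs; the 0.2 kcal/mol of a difference compares with 1.5 kcal/mol for a reaction energy on its own: at least double; agreement between the two settings is counted; the accuracy of the continuum model is a separate matter.

Held against that rule, this pair's difference changes by 0.5 kcal/mol, within the rule's 0.5 kcal/mol; no ranking can be given in the gas phase; in the conductor-like model of toluene the (trimethylsilyl)methyl member is the lower.

How often such an estimate holds was counted on some computed cases of the class; for further cases it may hold less often.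

On the same geometries the more reliable ωB97M-V/def2-TZVP gives gas-phase reaction energies of -4.0 kcal/mol for the (methoxycarbonyl)methyl member and -4.3 kcal/mol for the (trimethylsilyl)methyl member.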